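`Br[C:3]#[N+:1][O-:8].O=C[C:9](Br)=[CH2:5]`

Five atoms carry the whole change at the saddle point: C3, N1 and O8 of `[O-][N+]#CBr`, and C5 and C9 of `C=C(Br)C=O`, arranged as a ring of five reacting atoms, with the aldehyde carbonyl group turned s-cis to the C5-C9 double bond. The labelled reaction is `Br[C:3]#[N+:1][O-:8].O=C[C:9](Br)=[CH2:5]>>O=C[C@@:9]1(Br)[O:8][N:1]=[C:3](Br)[CH2:5]1`. In the starting oxide, C3 bears a bromine and is drawn with a triple bond to N1, which carries the formal positive charge, while O8 carries the negative one. In the alkene partner, C5 is a methylene end and C9 holds both a bromine and the aldehyde group.

Two bonds form: C3-C5 closes between the two carbon ends, and O8-C9 closes between the oxygen and the substituted carbon. C3-N1 drops to a double bond, and C5-C9 drops to a single bond. The product `O=C[C@:9]1(Br)[CH2:5][C:3](Br)=[N:1][O:8]1` is a ring as drawn, with C9 as a stereocentre that keeps its bromine and its aldehyde group, and with both formal charges gone.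

The structures say which bonds change, but they give no energy. How high is the barrier of this ring closure, and how does the number differ when other levels are applied to the same structures? One convention is needed before any value: barriers are counted from the separated molecules; unless something else is named they are given in electronic energy, in the gas phase, at B3LYP-D3(BJ)/def2-SVP. The saddle point and the minima on both sides were optimised at this level, and every other level enters as a single point on those structures.

For the climb at the geometry's own level, the calculation gives a 2.3 kcal/mol barrier in electronic energy above the separated molecules at B3LYP-D3(BJ)/def2-SVP in the gas phase. The energy of the whole step comes out as a reaction energy of -50.0 kcal/mol in electronic energy between the separate, relaxed molecules of the two sides at B3LYP-D3(BJ)/def2-SVP in the gas phase.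

What does the level with the same exchange-correlation name and a different small basis set give? The result is a 7.1 kcal/mol barrier in electronic energy above the separated molecules at B3LYP/6-31G(d)//B3LYP-D3(BJ)/def2-SVP in the gas phase. As for the difference, set against B3LYP-D3(BJ)/def2-SVP, B3LYP/6-31G(d)//B3LYP-D3(BJ)/def2-SVP raises the barrier, counted from the separated molecules, by 4.8 kcal/mol, both in electronic energy in the gas phase.

Next come the two levels built on the second family. With the small basis set the computed value is a 6.5 kcal/mol barrier in electronic energy above the separated molecules at M06-2X/6-31G(d)//B3LYP-D3(BJ)/def2-SVP in the gas phase, and set against B3LYP-D3(BJ)/def2-SVP, M06-2X/6-31G(d)//B3LYP-D3(BJ)/def2-SVP raises the barrier, counted from the separated molecules, by 4.2 kcal/mol, both in electronic energy in the gas phase. Beside it stands a reaction energy of -60.7 kcal/mol in electronic energy between the separate, relaxed molecules of the two sides at M06-2X/6-31G(d)//B3LYP-D3(BJ)/def2-SVP in the gas phase. With the triple-zeta basis set, on the same geometries, the outcome is a 10.9 kcal/mol barrier in electronic energy above the separated molecules at M06-2X/def2-TZVP//B3LYP-D3(BJ)/def2-SVP in the gas phase. Here set against B3LYP-D3(BJ)/def2-SVP, M06-2X/def2-TZVP//B3LYP-D3(BJ)/def2-SVP raises the barrier, counted from the separated molecules, by 8.6 kcal/mol, both in electronic energy in the gas phase. The step as a whole has a reaction energy of -52.7 kcal/mol in electronic energy between the separate, relaxed molecules of the two sides at M06-2X/def2-TZVP//B3LYP-D3(BJ)/def2-SVP in the gas phase.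

The remaining level shares that triple-zeta basis set, and it leads to a 10.0 kcal/mol barrier in electronic energy above the separated molecules at ωB97X-D/def2-TZVP//B3LYP-D3(BJ)/def2-SVP in the gas phase. For this one, set against B3LYP-D3(BJ)/def2-SVP, ωB97X-D/def2-TZVP//B3LYP-D3(BJ)/def2-SVP raises the barrier, counted from the separated molecules, by 7.7 kcal/mol, both in electronic energy in the gas phase.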